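Of the three bonds that must change in this step, which one moves first, and what does the whole change cost?

The reaction as drawn is `CC(C)(C)[C:5]#[CH:8].Cl[B:6](Cl)[Cl:7]>>CC(C)(C)/[C:5](=[CH:8]/[Cl:7])[B:6](Cl)Cl`.

As drawn, from left to right, this step is a haloboration of an alkyne, boron and the halogen adding to one side over four centres.

Partner A is `[CH:8]#[C:5]C(C)(C)C`, which bears C5 and C8, and partner B is `Cl[B:6](Cl)[Cl:7]`, which bears B6 and Cl7.

Start with what the drawing alone can tell us. C5 carries the tert-butyl group and C8 carries a hydrogen, and these two carbons are joined by a triple bond on the left and by a double bond on the right. Two bonds form, C5-B6 and C8-Cl7, and one breaks, B6-Cl7. The other two chlorines stay on boron throughout. That much is bookkeeping, and it leaves the real matters open. Does Cl7 travel from boron to carbon in the same event that joins boron to C5, or does an intermediate lie between? Along the path the bonds change in one stage.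

What, then, does the saddle point look like? Its geometry has C5-B6 at 1.71 Å and C8-Cl7 at 2.44 Å and B6-Cl7 at 1.93 Å at the transition state. Those distances mean little without yardsticks, and the ends of the path supply them: a C5-B6 distance of 1.56 Å and a C8-Cl7 distance of 1.75 Å at the product end of the path, and a B6-Cl7 distance of 1.75 Å at the reactant end of the path.

How far has each bond really come? Distances alone leave that open, and a scale is needed. The charges are IAO charges and the bond orders are of Wiberg's kind, in the IAO basis, at B3LYP-D3(BJ)/def2-SVP. On that scale, C5-B6 stands at 67% of its change in bond order at the transition state. For the chlorine in transit, C8-Cl7 stands at 23% of its change in bond order, and B6-Cl7 stands at 34% of its change in bond order. Now the opening question can be settled: along the path C5-B6 changes before C8-Cl7, and along the path B6-Cl7 lags behind C5-B6. Along the path C8-Cl7 and B6-Cl7 change together. Where does this point lie between the two ends? This is a central transition state.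

Which partner supplies the electrons for all this? In the calculation, partner A has given up 0.33 e of charge at the transition state. The frontier orbitals of the separate molecules give a second line of evidence: the gap from the HOMO of partner B to the LUMO of partner A at B3LYP-D3(BJ)/def2-SVP, 9.9 eV, is larger than the gap from the HOMO of partner A to the LUMO of partner B at B3LYP-D3(BJ)/def2-SVP, 5.8 eV.

Only now does the cost come into view. Energies are given in electronic energy at PBE0-D3(BJ)/def2-SVP//B3LYP-D3(BJ)/def2-SVP in the gas phase and a barrier is counted from the separated molecules, unless something else is named. How high is the barrier? The calculation gives a barrier that comes to 10.4 kcal/mol above the separated molecules, in electronic energy at PBE0-D3(BJ)/def2-SVP//B3LYP-D3(BJ)/def2-SVP in the gas phase. A sceptic asks next how much that height owes to the method. One set of structures, the saddle point and the minima on both sides as optimised at B3LYP-D3(BJ)/def2-SVP, gives a barrier in electronic energy above the separated molecules in the gas phase of 13.5 kcal/mol at B3LYP-D3(BJ)/def2-SVP, 16.1 kcal/mol at M06-2X/6-31G(d), 20.3 kcal/mol at M06-2X/def2-TZVP, 20.5 kcal/mol at ωB97X-D/def2-TZVP and 10.4 kcal/mol at PBE0-D3(BJ)/def2-SVP.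

Where is that cost paid? The 18.4 kcal/mol of electronic energy to distort partner A, the 31.4 kcal/mol of electronic energy to distort partner B and the electronic interaction energy of -36.3 kcal/mol between them add up to the barrier of 13.5 kcal/mol in electronic energy above the separated molecules at B3LYP-D3(BJ)/def2-SVP in the gas phase.

And where does the step end? It finishes with a reaction energy that comes to -21.1 kcal/mol between the separate, relaxed molecules of the two sides, in electronic energy at PBE0-D3(BJ)/def2-SVP//B3LYP-D3(BJ)/def2-SVP in the gas phase.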